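Which bonds have to be made and broken in this step, and how high is its barrier: `CC1(C(F)(F)F)CC[C:5](=[O+:3][O-:4])[CH2:2]C1>>C[C@@]1(C(F)(F)F)CC[C:5]([O:3][OH:4])=[CH:2]C1`?

Let us take it from the drawing: H2-O4 has to form, and H2-C2 has to break. As drawn, from left to right, this step is a 1,4-shift of a hydrogen from the syn alkyl group of a carbonyl oxide to its end oxygen. The reactant `CC1(C(F)(F)F)CC[C:5](=[O+:3][O-:4])[CH2:2]C1` is a six-membered carbon ring, and its ring carbon C5 carries the carbonyl oxide unit. C5 is double-bonded to O3, which bears the formal positive charge. O3 is joined to the end oxygen O4, which bears the formal negative charge and has no other neighbour. C2 is a ring methylene directly bonded to C5, and H2 is one of its two hydrogens. The other ring neighbour of C5 is a second methylene. Across the ring from C5 stands a quaternary carbon with a methyl group and a trifluoromethyl group.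

The product `C[C@]1(C(F)(F)F)C[CH:2]=[C:5]([O:3][OH:4])CC1` is a cyclohexene with a hydroperoxide group on C5, and H2 is now the hydrogen on O4. C2-C5 rises to a double bond, C5-O3 drops to a single bond, and both formal charges are gone. C2 now bears a single hydrogen.

Both barriers start from the reactant at its lowest located minimum; B3LYP-D3(BJ)/def2-SVP is the level of geometries, harmonic frequencies and energies alike; the gas is ideal, 1 atm, 298.15 K; in this class one molecule passes through the saddle point. To reach a free energy of activation the electronic barrier is corrected for zero-point energy, for thermal enthalpy and, through minus the temperature times its change, for entropy. This step has an electronic barrier of 14.7 kcal/mol; in free energy it stands at 12.7 kcal/mol: a correction of -2.0 kcal/mol. In the 63 steps counted for this class the median correction is -2.4 kcal/mol, four in five from -3.4 kcal/mol to -2.0 kcal/mol; this step's correction lies at the upper end of that range. To estimate a further step of this class, take 2.4 kcal/mol off its electronic barrier and expect to be within 1.0 kcal/mol, as for at least four in five counted steps. What the median correction gives here, 12.3 kcal/mol, misses the computed 12.7 kcal/mol by 0.4 kcal/mol: inside the margin.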